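Three bonds have to change in `C[S@:5](=[O:1])[C:2]1(C#N)CC[CH2:6]1>>C[S:5][OH:1].N#C[C:2]1=[CH:6]CC1`: H6-O1 forms, H6-C6 breaks and C2-S5 breaks. The step drawn here, read from left to right, is a sulfoxide syn elimination. Trust only what the drawing shows, and read it atom by atom. The reactant holds a four-membered carbon ring. In that ring C2 carries the cyano group and S5. S5 in turn carries a methyl group and a doubly bonded oxygen, O1. C6 is the ring neighbour of C2, and H6 sits on C6. The drawing asks H6 to pass from C6 to O1. Two product molecules stand to the right of the arrow. One has S5 joined to O1 and O1 joined to H6, with the methyl group still on S5, and there S5-O1 drops to a single bond. The other keeps the ring and the cyano group on C2, and there C6-C2 rises to a double bond. The drawing is silent on what all this costs and on where along the path the saddle point stands. Those are matters for the calculation.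

Here the level is B3LYP-D3(BJ)/def2-SVP in the gas phase, energies are told in electronic energy and a barrier is measured from the minimum at the reactant end of the path, save where something else is named. The bond orders are of Wiberg's kind, in the IAO basis and the charges are IAO charges.

Take O1 and H6 on the climb: how far apart do they stand, and how much of C2-S5 remains? In the calculation, at 26% of the stretch of the path in which the bonds change, the electronic energy at B3LYP-D3(BJ)/def2-SVP in the gas phase is 12.4 kcal/mol above the minimum at the reactant end of the path, with H6-O1 at 1.81 Å (bond order 0.08), H6-C6 at 1.11 Å (0.85), C2-S5 at 2.28 Å (0.57).

Keep C2 and C6 in view too: C2 has to give up S5 and C6 has to give up H6. Where does the transition state lie? The transition state lies at 57% of the stretch of the path in which the bonds change. How high does the saddle point stand above the reactant? The calculation finds a barrier that comes to 23.4 kcal/mol in electronic energy above the minimum at the reactant end of the path at B3LYP-D3(BJ)/def2-SVP in the gas phase. Right beside it stands a barrier that comes to 37.7 kcal/mol in electronic energy above the minimum at the reactant end of the path at ωB97M-V/def2-TZVP//B3LYP-D3(BJ)/def2-SVP in the gas phase. The path has a single stage.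

How far have H6-O1, H6-C6 and C2-S5 moved at the saddle point? The three forming and breaking bonds have made 53% of their change in bond order at the transition state, on average: by that measure (under 40% early, over 60% late) it is central; where it lies on the way, in per cent of the stretch, is another measure.

Down the other side of the saddle point, does H6 now sit on O1, and what still ties C2 to S5? On the computed path, at 96% of the stretch of the path in which the bonds change, the electronic energy at B3LYP-D3(BJ)/def2-SVP in the gas phase is 10.8 kcal/mol above the minimum at the reactant end of the path, with H6-O1 at 0.99 Å (bond order 0.79), H6-C6 at 1.88 Å (0.07), C2-S5 at 2.82 Å (0.07). At 96% of that stretch the path is not yet at its end: the energy there lies 4.4 kcal/mol above the minimum at the product end of the path. The computed step carries a 6.4 kcal/mol reaction energy in electronic energy between the minima at the two ends of the path at B3LYP-D3(BJ)/def2-SVP in the gas phase. Oxidised sulfur needs a larger basis than def2-SVP. With the geometries unchanged, a better level, ωB97M-V/def2-TZVP, gives this step a reaction energy of +16.5 kcal/mol.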